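`C[C@@H:8](C/[N:4]=[CH:3]/N)[O:2]O`

A hydroperoxy group stands on C8 and an amino group on C3 in the single reactant of this step: `C[C@@H:8](C/[N:4]=[CH:3]/N)[O:2]O>>C[C@H:8]1C[N:4]1[C@H:3](N)[O:2]O`. What changes in this step is this: a carbon-nitrogen bond forms, a carbon-oxygen bond forms, a carbon-oxygen bond breaks and a carbon-nitrogen double bond becomes a single bond; the class of this step holds steps that start from one molecule, taken from a public data set and computed anew, that share one pattern of such changes with it. Membership goes by the changing bonds and by which of them share an atom, not by what else the molecule bears; the largest member has 9 non-hydrogen atoms. The reactant is an open chain with no ring. C8 carries a methyl group, a hydrogen and the peroxide oxygen O2, whose partner oxygen bears the hydroxyl hydrogen. One methylene carbon links C8 to N4, and N4 is doubly bonded to C3. C3 bears one hydrogen and the amino group, and N4 bears no hydrogen. The two carbons that exchange O2 are therefore separated by N4 and the methylene carbon along the chain. Two bonds form and one breaks: C8-N4 forms, C3-O2 forms and C8-O2 breaks, while C3-N4 drops to a single bond. At the saddle point the reacting atoms C8, N4, C3 and O2 make up a ring of four atoms. The product contains a ring of three atoms, built from C8, the methylene carbon and N4. Its C3 now bears the hydroperoxy group beside the hydrogen and the amino group, and is drawn as a stereocentre with a defined configuration. Electronic energies in the gas phase, barriers from the minimum at the reactant end of the path; both levels on geometries from B3LYP-D3(BJ)/def2-SVP. This step's barrier reads 73.7 kcal/mol at B3LYP-D3(BJ)/def2-SVP and 75.0 kcal/mol at ωB97M-V/def2-TZVP, a move by +1.3 kcal/mol. Over 74 steps of the class, computed alike, that change has a median of +0.9 kcal/mol; its middle eight tenths run from -3.3 kcal/mol to +3.1 kcal/mol: this step lies inside that span. The class's median move, +0.9 kcal/mol, is smaller than the allowance, so it is the allowance that counts; the barrier at ωB97M-V/def2-TZVP of a next step computed alike is estimated by its barrier at B3LYP-D3(BJ)/def2-SVP with the class's median added, give or take 4.2 kcal/mol: the sum lay that near in eight of ten or more of the steps counted. If nothing is added, this step's barrier at B3LYP-D3(BJ)/def2-SVP is 1.3 kcal/mol off the one at ωB97M-V/def2-TZVP; the sum with the median, 74.6 kcal/mol, is 0.4 kcal/mol off, within the allowance. This step is one of the 74 steps counted.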